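The groups on the reacting atoms can be read straight off the drawing: `O=[N+]([O-])c1ccc([C:6]2=[CH:10][C@@H:11]3[C:3](=O)[O:9][C@H:1]2[CH:4]=[CH:5]3)cc1>>O=[C:3]=[O:9].O=[N+]([O-])c1ccc(-[c:6]2[cH:1][cH:4][cH:5][cH:11][cH:10]2)cc1`. C6 carries the nitrophenyl group, is double-bonded to C10 and is joined to C1. C1 carries the ring oxygen O9 of the lactone bridge. C11 sits at the other bridgehead and carries the carbonyl carbon C3. C4 and C5 share the second double bond of the carbon ring. Two bonds must break, C11-C3 and C1-O9. C3 and O9 leave as carbon dioxide, and O9-C3 rises to a double bond. The carbon ring stays behind as a benzene ring that still has the nitrophenyl group on C6.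

As drawn, from left to right, this step is a retro-Diels-Alder loss of carbon dioxide from the bicyclic adduct of a 2-pyrone and an alkyne.

The forecaster reasoned that the new benzene ring and the stability of carbon dioxide should drive the reaction energy, and that the opening of the bicycle should add to it. The forecaster reasoned that the weaker bond C1-O9 should stretch ahead of C11-C3. The forecaster thought that benzene character growing in the ring should ease the saddle point. The nitrophenyl group on C6 was expected to ease the barrier as well.

To put numbers on the step, what follows is electronic energy at ωB97M-V/def2-TZVP on geometries from B3LYP-D3(BJ)/def2-SVP in the gas phase wherever nothing else is named, with each barrier counted from the reactant at its lowest located minimum. The calculation puts the saddle point at a barrier of 20.0 kcal/mol in electronic energy above the reactant at its lowest located minimum at ωB97M-V/def2-TZVP//B3LYP-D3(BJ)/def2-SVP in the gas phase. For the height of this climb, the blind forecast of 26.0 kcal/mol for the barrier in electronic energy above the reactant at its lowest located minimum at ωB97M-V/def2-TZVP//B3LYP-D3(BJ)/def2-SVP in the gas phase was 6.0 kcal/mol too high.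

The ladder of energy kinds starts from there. Its next rung is a barrier of 18.2 kcal/mol in electronic energy with zero-point energy above the reactant at its lowest located minimum at ωB97M-V/def2-TZVP//B3LYP-D3(BJ)/def2-SVP in the gas phase. Enthalpy comes next, with a barrier of 18.4 kcal/mol in enthalpy above the reactant at its lowest located minimum at ωB97M-V/def2-TZVP//B3LYP-D3(BJ)/def2-SVP in the gas phase. Free energy brings a barrier of 17.9 kcal/mol in free energy (harmonic, 1 atm) above the reactant at its lowest located minimum at ωB97M-V/def2-TZVP//B3LYP-D3(BJ)/def2-SVP in the gas phase. Treating the low modes after Grimme leaves a barrier of 18.0 kcal/mol in free energy (low modes after Grimme, 1 atm) above the reactant at its lowest located minimum at ωB97M-V/def2-TZVP//B3LYP-D3(BJ)/def2-SVP in the gas phase.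

The standard state of a dissolved species is the fixed concentration at which its free energy is counted. On that footing the harmonic treatment shows a barrier of 17.9 kcal/mol in free energy (harmonic, 1 M) above the reactant at its lowest located minimum at ωB97M-V/def2-TZVP//B3LYP-D3(BJ)/def2-SVP in the gas phase. The Grimme treatment shows a barrier of 18.0 kcal/mol in free energy (low modes after Grimme, 1 M) above the reactant at its lowest located minimum at ωB97M-V/def2-TZVP//B3LYP-D3(BJ)/def2-SVP in the gas phase.

The count can also start somewhere else. Taking the minimum at the reactant end of the path as the start gives a barrier of 19.4 kcal/mol in electronic energy above the minimum at the reactant end of the path at ωB97M-V/def2-TZVP//B3LYP-D3(BJ)/def2-SVP in the gas phase.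

Now to where the step leads. The path ends with a -48.7 kcal/mol reaction energy in electronic energy between the minima at the two ends of the path at ωB97M-V/def2-TZVP//B3LYP-D3(BJ)/def2-SVP in the gas phase. The geometry level shows a -53.9 kcal/mol reaction energy in electronic energy between the minima at the two ends of the path at B3LYP-D3(BJ)/def2-SVP in the gas phase. The products show a -44.7 kcal/mol reaction energy in electronic energy between the separate, relaxed molecules of the two sides at ωB97M-V/def2-TZVP//B3LYP-D3(BJ)/def2-SVP in the gas phase. The blind forecast of -45.0 kcal/mol for the reaction energy in electronic energy between the separate, relaxed molecules of the two sides at ωB97M-V/def2-TZVP//B3LYP-D3(BJ)/def2-SVP in the gas phase was 0.3 kcal/mol too low, which counts as a hit.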